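Start with the drawing and what sits at the reacting atoms: `CC(C)C[C@H:4]1[CH2:1][C@@H:9]2[CH:2]=[CH:8][C@H:10]1[CH:5]=[CH:11]2>>CC(C)C[CH:4]=[CH2:1].[cH:9]1[cH:2][cH:8][cH:10][cH:5][cH:11]1`. As drawn, from left to right, this step is a retro-Diels-Alder loss of an alkene from a bicyclooctadiene to an arene. The reactant, `CC(C)C[C@H:4]1[CH2:1][C@H:9]2[CH:11]=[CH:5][C@@H:10]1[CH:8]=[CH:2]2`, is a bicyclic hydrocarbon with two ring-junction carbons, C9 and C10, each carrying one hydrogen and joined to each other through three two-carbon bridges. One bridge is saturated and runs through C1 and C4. C1 is a methylene attached to C9, while C4 is attached to C10 and carries one hydrogen and an isobutyl group. Another bridge is the double bond C2-C8, with C2 on C9 and C8 on C10. The remaining bridge is the double bond C5-C11, with C11 on C9 and C5 on C10. Each of these four alkene carbons carries one hydrogen. Two molecules stand on the product side. One is the alkene `[CH2:1]=[CH:4]CC(C)C`, built from C1, C4 and the side chain. The other is benzene, `[cH:9]1[cH:2][cH:8][cH:10][cH:5][cH:11]1`, whose six-membered ring runs through C9, C2, C8, C10, C5 and C11. Two bonds break: C9-C1 and C10-C4. C4-C1, a single bond in the reactant, rises to a double bond. C2-C8, C5-C11, C9-C2, C9-C11, C8-C10 and C10-C5 all stand as ring bonds of benzene. The geometries come from B3LYP-D3(BJ)/def2-SVP and stay the same at both levels; electronic energies in the gas phase are used throughout; each reaction energy is taken between the separate, relaxed molecules of the two sides. From M06-2X/def2-TZVP to ωB97M-V/def2-TZVP this step's reaction energy goes from -5.4 kcal/mol to -1.9 kcal/mol: a shift of +3.5 kcal/mol. Among the 149 steps counted for this class, the same change of level shifts the reaction energy by +3.3 kcal/mol in the median, by +2.9 kcal/mol to +3.8 kcal/mol in eight of ten; this step is among those counted and lies inside that span. Given a further step of the class, its reaction energy at M06-2X/def2-TZVP plus 3.3 kcal/mol stands for the one at ωB97M-V/def2-TZVP, allowing 0.5 kcal/mol, that span's farthest reach from its median; such a margin covers the move from one level to the other and says nothing of the error left at the second. On this step: -5.4 kcal/mol plus 3.3 kcal/mol gives -2.1 kcal/mol, where ωB97M-V/def2-TZVP gives -1.9 kcal/mol; the difference, 0.2 kcal/mol, is inside the margin.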